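Which bonds have to be made and broken in `CCOC(=O)/[C:1]([CH:7]=[CH2:6])=[CH:3]/[C:4](C)=[C:5]=O>>CCOC(=O)[C:1]1=[CH:7][CH2:6][C:5](=O)[C:4](C)=[CH:3]1`? As drawn, from left to right, this step is a six-electron ring closure of a dienylketene to a cyclohexa-2,4-dienone. One bond forms, C5-C6, and no bond breaks. Along the chain, C5-C4 drops to a single bond and C4-C3 rises to a double bond. C3-C1 drops to a single bond and C1-C7 rises to a double bond. C7-C6 drops to a single bond. The reactant is an open chain: C5 is the ketene carbon, double-bonded to C4 and to its oxygen, and C6 is the methylene end of the vinyl group on C1. C4 carries a methyl group, C3 carries one hydrogen, and C1 carries the ethyl ester group. In the product, C5 is a carbonyl carbon and C6 is a methylene carbon with two hydrogens. The new bond closes a six-membered ring of C1, C7, C6, C5, C4 and C3. One level serves throughout, B3LYP-D3(BJ)/def2-SVP, and the energies are electronic; nothing was optimised in a solvent model: the gas-phase geometries are kept, and the energy in such a model is computed on them as they are; a barrier is counted from the minimum at the reactant end of the path. This step's barrier is 5.2 kcal/mol in the gas phase and 5.3 kcal/mol in a conductor-like polarizable continuum model of acetonitrile, and the shift is +0.1 kcal/mol. Across the 67 steps counted in this class, the barrier shifts by a median of -0.4 kcal/mol, in eight of ten steps by -0.5 kcal/mol to -0.1 kcal/mol; this step belongs to those counted and lies above that span. If a further step of this class is in question, take 0.4 kcal/mol off its barrier in the gas phase to estimate the one in the conductor-like model of acetonitrile, the margin being 0.3 kcal/mol, the farthest that the span runs from its median; the margin tells how well the one medium's barrier can stand in for the other's, nothing on the continuum model's accuracy; the margin of this class is larger than half of its median shift (0.3 kcal/mol against 0.4 kcal/mol): in eight of ten counted steps the barrier shifts the same way, by -0.5 kcal/mol at one end and -0.1 kcal/mol at the other. Taking this step as the case, 5.2 kcal/mol less 0.4 kcal/mol is 4.8 kcal/mol; computed in the conductor-like model of acetonitrile, the barrier is 5.3 kcal/mol; the two lie 0.5 kcal/mol apart, outside the margin; without the 0.4 kcal/mol of the rule the gap is 0.1 kcal/mol, the smaller of the two: here the 0.4 kcal/mol takes the estimate further off.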